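`c1ccc([CH2:5]/[CH:8]=[CH:10]\[CH:7]=[CH:11]/[CH:9]=[CH2:1])nc1>>c1ccc(/[CH:5]=[CH:8]/[CH:10]=[CH:7]\[CH:11]=[CH:9]/[CH3:1])nc1`

`NC(=O)[CH2:5]/[CH:8]=[CH:10]\[CH:7]=[CH:11]/[CH:9]=[CH2:1]>>NC(=O)/[CH:5]=[CH:8]/[CH:10]=[CH:7]\[CH:11]=[CH:9]/[CH3:1]`

As drawn, from left to right, either reaction is a [1,7]-sigmatropic hydrogen shift.

The 2-pyridyl member and the carbamoyl member share one open chain of seven carbons, joined in the order C5, C8, C10, C7, C11, C9, C1, with double bonds drawn at C8-C10, C7-C11 and C9-C1. C5 is the saturated end of this chain and carries H5, while C1 is its terminal methylene carbon. In both reactions the H5-C5 bond breaks and the H5-C1 bond forms. C8-C10, C7-C11 and C9-C1 each drop to a single bond, and C5-C8, C10-C7 and C11-C9 each rise to a double bond. The one group that differs stands on C5, an atom that gives up its bond to H5 and becomes part of a new double bond. In the 2-pyridyl member this group is a pyridine ring, joined to C5 through the ring carbon next to the ring nitrogen. In the carbamoyl member it is an amide group, joined to C5 through its carbonyl carbon, which also bears an amino group and a doubly bonded oxygen. Each product is an open-chain triene with a methyl group at C1 at one end and the unchanged group on C5 at the other.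

Each structure is optimised at B3LYP-D3(BJ)/def2-SVP, and the harmonic frequencies are computed on it at the same level; for either member a barrier is the height above the reactant at its lowest located minimum; the level B3LYP-D3(BJ)/def2-SVP and the gas phase apply to every barrier here; gaps of 1.0 kcal/mol or less are left uncalled; the zero-point-corrected energy is the electronic energy plus the zero-point energy of the harmonic vibrations. For the 2-pyridyl member the barrier in electronic energy is 17.2 kcal/mol, for the carbamoyl member it is 18.9 kcal/mol: the two lie 1.7 kcal/mol apart, and the 2-pyridyl member has the lower barrier. The barriers in the zero-point-corrected energy are 14.5 kcal/mol for the 2-pyridyl member and 16.1 kcal/mol for the carbamoyl member: the 2-pyridyl member has the lower barrier, by 1.6 kcal/mol. The 2-pyridyl member's barrier moves by -2.7 kcal/mol from electronic energy to the zero-point-corrected energy, the carbamoyl member's by -2.8 kcal/mol; with its sign, as the carbamoyl member's barrier less the 2-pyridyl member's, the gap reads +1.7 kcal/mol and then +1.6 kcal/mol: a move of 0.1 kcal/mol. Among 164 counted pairs that 66 reactions of the class form, by size, the median move is 2.6 kcal/mol for a barrier and 0.1 kcal/mol for a gap, and eight gaps of ten move by 0.2 kcal/mol or less; among the 102 pairs with a called gap in electronic energy the order is the same in the zero-point-corrected energy for 97, the other way round for none and too close to call for 5; the count takes in this pair too. Should a further pair of this class come up, the gap in electronic energy carries over to the zero-point-corrected energy as it is, within 0.2 kcal/mol in eight cases of ten; a barrier by itself moves by 2.6 kcal/mol in the median, at least twice as far as a gap (0.1 kcal/mol); these numbers leave aside how near the harmonic treatment comes to the truth. Worked on this pair: a move of 0.1 kcal/mol, within the allowance of 0.2 kcal/mol; the pair's order holds: the 2-pyridyl member has the lower barrier in electronic energy and in the zero-point-corrected energy.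

How often such an estimate holds was counted on some computed cases of the class; for further cases it may hold less often.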